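`C[S@@:1](=O)[O:6][CH2:2][C:3](c1ccccc1)=[CH2:5]`

The bond C5-S1 has to be made and the bond C2-O6 has to be broken in the labelled reaction `C[S@@:1](=O)[O:6][CH2:2][C:3](c1ccccc1)=[CH2:5]>>C[S@:1](=O)([CH2:5][C:3](c1ccccc1)=[CH2:2])=[O:6]`. The step drawn here, read from left to right, is a [2,3] rearrangement of an allyl sulfinate to an allyl sulfone. On the left stands the sulfinate ester: S1 carries a methyl group, an unlabelled oxygen drawn double and O6 drawn single, and it is a stereocentre as drawn. O6 links S1 to the methylene carbon C2, and C2 is joined to C3. C3 bears a phenyl ring and a double bond to the terminal methylene carbon C5. On the right stands the sulfone, in which S1 carries four groups: the methyl group, two oxygens drawn double, and the carbon C5. C2-O6 is lost, O6 is bound to S1 alone, and O6-S1 rises to a double bond. C5-S1 is the new bond, and C5 is then the methylene link between S1 and C3. C5-C3 drops to a single bond. C3-C2 rises to a double bond, and C2 is then the terminal methylene carbon. At the transition state, the reacting atoms S1, O6, C2, C3 and C5 form a ring of five atoms. A reaction energy is the difference between the reactant and the product, each at its lowest located minimum; only the level of the energy changes: the geometries are those of B3LYP-D3(BJ)/def2-SVP; all energies are electronic energies in the gas phase. For this step the calculation gives a reaction energy of 3.7 kcal/mol at B3LYP-D3(BJ)/def2-SVP and of -11.1 kcal/mol at B3LYP-D3(BJ)/def2-TZVP, a shift of -14.8 kcal/mol; so the reaction energy changes sign with the level. For this class (97 counted steps), shifts run from -15.4 kcal/mol to -13.2 kcal/mol in eight cases of ten, with a median of -14.5 kcal/mol; this step is among those counted and lies inside that span. For a further step in this class, its reaction energy at B3LYP-D3(BJ)/def2-SVP less 14.5 kcal/mol stands for the one at B3LYP-D3(BJ)/def2-TZVP, give or take 1.3 kcal/mol, that span's farthest reach from its median; the margin tells how well the one level can stand in for the other in this class, not how accurate either is. For this step the rule yields 3.7 kcal/mol less 14.5 kcal/mol, that is -10.8 kcal/mol, where B3LYP-D3(BJ)/def2-TZVP gives -11.1 kcal/mol; the difference, 0.3 kcal/mol, is inside the margin.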